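Begin with the ring of atoms in which the bonds change: at the saddle point of this step six atoms form it, and you can pick them out of the labelled reaction, `Fc1cccc([C@@H:5]([CH2:4][CH:6]=[CH2:1])[CH:2]=[CH2:3])c1>>Fc1cccc(/[CH:5]=[CH:2]\[CH2:3][CH2:1][CH:6]=[CH2:4])c1`. The step drawn here, read from left to right, is a Cope rearrangement.

Which six atoms are they? Walk round with me: C1, C6, C4, C5, C2, C3, and back to C1.

What do you have on the left? An open chain with two carbon-carbon double bonds, C1-C6 and C2-C3. Start at the methylene end C1 and go to C6, then to the saturated methylene carbon C4, then to the branch point C5, then to C2, and on to the methylene end C3.

And on the right? Again an open chain with two carbon-carbon double bonds, now C5-C2 and C6-C4, and between them the two methylene carbons C3 and C1, joined to each other.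

Which bonds change on the way? C1-C3 is the new bond, and it joins the two methylene ends of the reactant. C4-C5 breaks. C6-C4 rises to a double bond, and C5-C2 rises to a double bond. C1-C6 drops to a single bond, and C2-C3 drops to a single bond. Count them: one bond forms, one bond breaks, and four bonds change their order.

What sits on the reacting atoms? C1, C3 and C4 each carry two hydrogens, and C6 and C2 each carry one. C5 is the one atom of the six with a substituent: it holds one hydrogen and a phenyl ring. That ring bears a fluorine meta to C5, so the fluorine stands on no reacting atom.

Where is the phenyl ring on the right? Still on C5. In the reactant C5 is a saturated carbon with four different groups on it. In the product C5 is a carbon of the double bond to C2, and the phenyl ring and C3 are drawn cis across that bond.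

Now follow the path from the saddle point down to both ends. How far along it does the saddle point lie?

Energies are electronic, at B3LYP-D3(BJ)/def2-SVP in the gas phase, counted from the minimum at the reactant end of the path; how far a bond has come means the share made of its change in Wiberg bond order between the path's two ends. 30.4 kcal/mol is the barrier, -3.6 kcal/mol the reaction energy. The saddle point has C1-C3 at 2.18 Å (bond order 0.40) and C4-C5 at 2.13 Å (bond order 0.43). There the two forming and breaking bonds have come 48% of their way on the mean; in its class, 509 steps computed alike, the median is 49% and eight of ten lie between 47% and 53%: this step lies at the lower edge of that span, within a point of its end. These steps split at their median reaction energy, -2.0 kcal/mol: the half with the lower reaction energies has its saddle points at a median of 48%, the other half at 50%: in this class the bonds have come less far at the saddle points of the steps with the lower reaction energies; this step is of the half with the lower reaction energies. Taken class by class, 87 classes computed alike: the classes' saddle points lie at a median of 27% in the third with the most downhill median reaction energies (-107.9 kcal/mol to -31.5 kcal/mol), 39% in the middle third, 51% in the third at the uphill end (-9.5 kcal/mol to +39.7 kcal/mol); this step's class, at -2.0 kcal/mol, belongs to the last third; for related steps textbooks know this direction, the more downhill the earlier the saddle point, as the Hammond postulate. Eight of ten or more of the steps of this step's class keep within 4 points of its median; allow for as much on a next step of the class; less far the lower that next step's reaction energy. With the geometries unchanged, a better level, ωB97M-V/def2-TZVP, gives this step a barrier of 38.0 kcal/mol.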